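Here is our case for today: `N#CC[N:2]=[N+:8]=[N-:3].Fc1cccc(C[C:1]#[CH:5])c1>>N#CC[n:2]1[n:8][n:3][c:1](Cc2cccc(F)c2)[cH:5]1`. Start on the left and look at what sits on the reacting atoms. N2 carries a methylene group, and that methylene carries the cyano group. N8 stands in the middle of the azide chain with a formal plus charge, and N3 stands at its end with a formal minus charge. Now the other partner. C5 is the terminal alkyne carbon and holds a hydrogen. C1 holds a methylene group, and that methylene holds a benzene ring with a fluorine on it. What does the right-hand side add? N2-C5 is a new bond, and N3-C1 is a new bond. The product carries a five-membered ring.

The step drawn here, read from left to right, is a 1,3-dipolar cycloaddition of an azide to an alkyne.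

What do you want to know next? How high is the barrier? Does that number move when you change the level of theory? Does it move when you change the medium? And where does the step end up?

Let us fix our terms. Unless something else is named, barriers are counted from the complex of the two partners and given in electronic energy, in the gas phase, at ωB97M-V/def2-TZVP//B3LYP-D3(BJ)/def2-SVP.

So how high is it? For this saddle point, the calculation finds a 22.4 kcal/mol barrier at ωB97M-V/def2-TZVP//B3LYP-D3(BJ)/def2-SVP in the gas phase, in electronic energy, above the complex of the two partners.

Now keep the structures and change the level. One set of structures, the saddle point and the minima on both sides as optimised at B3LYP-D3(BJ)/def2-SVP, gives a barrier in electronic energy above the complex of the two partners in the gas phase of 18.3 kcal/mol at B3LYP-D3(BJ)/def2-SVP, 22.7 kcal/mol at M06-2X/6-311+G(d,p), 21.6 kcal/mol at M06-2X/6-31G(d) and 22.4 kcal/mol at ωB97M-V/def2-TZVP.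

How does each of the two remaining levels compare with the level that made the geometries? Going from B3LYP-D3(BJ)/def2-SVP to M06-2X/6-311+G(d,p)//B3LYP-D3(BJ)/def2-SVP, in electronic energy in the gas phase, raises the barrier, counted from the complex of the two partners, by 4.4 kcal/mol. In the same comparison, going from B3LYP-D3(BJ)/def2-SVP to M06-2X/6-31G(d)//B3LYP-D3(BJ)/def2-SVP, in electronic energy in the gas phase, raises the barrier, counted from the complex of the two partners, by 3.3 kcal/mol.

And the medium? Take one solvent and two continuum models. The barrier, counted from the complex of the two partners, moves by 0.4 kcal/mol on the way from the gas phase into a conductor-like polarizable continuum model of acetonitrile, at B3LYP-D3(BJ)/def2-SVP, in electronic energy: the two values count as about the same. With the second model, the barrier, counted from the complex of the two partners, moves by 0.1 kcal/mol on the way from the gas phase into the SMD (solvation model based on density) continuum model of acetonitrile, at B3LYP-D3(BJ)/def2-SVP, in electronic energy: the two values count as about the same.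

Now take a second solvent with the same pair of models. The barrier, counted from the complex of the two partners, moves by 0.3 kcal/mol on the way from the gas phase into a conductor-like polarizable continuum model of toluene, at B3LYP-D3(BJ)/def2-SVP, in electronic energy: the two values count as about the same. With the second model, the barrier, counted from the complex of the two partners, moves by 0.4 kcal/mol on the way from the gas phase into the SMD (solvation model based on density) continuum model of toluene, at B3LYP-D3(BJ)/def2-SVP, in electronic energy: the two values count as about the same.

Where does the step lead, then? The calculation finds a -70.2 kcal/mol reaction energy at B3LYP-D3(BJ)/def2-SVP in the gas phase, in electronic energy, between the minima at the two ends of the path. The step has a -71.4 kcal/mol reaction energy at ωB97M-V/def2-TZVP//B3LYP-D3(BJ)/def2-SVP in the gas phase, in electronic energy, between the minima at the two ends of the path.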